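The question is this: for the step `C=[C:4]([CH3:3])[C:6](C)(C)[N:5]=O>>C=[C:4]=[C:6](C)C.O=[N:5][CH3:3]`, how high is the barrier, how long are the changing bonds at the transition state, and where on the path does that transition state lie?

At first sight the forecaster pictured a concerted four-center fragmentation, with a methyl group handed across a ring of four atoms. The drawn structures give the atoms of that picture. In the reactant, C4 carries a methylene end, the methyl carbon C3 and the quaternary carbon C6. Besides C4, C6 bears two further methyl groups and the nitroso nitrogen N5. On the product side stand an allene, with C4 as its central carbon, and a second molecule in which C3 sits on N5. C3-N5 forms, C3-C4 breaks, C6-N5 breaks, and C6-C4 rises to a double bond. The atoms C3, C4, C6 and N5 are the four atoms of the ring.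

The forecaster reasoned that a saturated carbon would be costly to move between two centers without any hydrogen to do the shuttling. The forecaster argued that the migrating carbon would have to sit between C4 and N5 with two partial bonds of poor overlap. A ring of four atoms should force a tight and nearly square transition state. The forecaster mistakenly held that no heteroatom lone pair would be placed to assist, though N5, which receives the methyl group, itself carries a lone pair. The forecaster thought that the nitroso group would gain nothing from taking up the methyl group until the new bond was substantially formed. The energy balance should also be unfavorable. The forecaster reasoned that a carbon-carbon and a carbon-nitrogen single bond would be lost and replaced by a new carbon-nitrogen bond and an allene pi bond. It expected a clearly endothermic step, and that should push the transition state toward the products. The breaking C3-C4 bond should then already be long. The forming C3-N5 bond should be somewhat shorter than in a symmetric exchange. The forecaster concluded with a figure for the barrier, a distance for each of these two bonds and a late transition state.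

Now the calculation. The level is M06-2X/def2-TZVP//B3LYP-D3(BJ)/def2-SVP in the gas phase and the energies are given in electronic energy, unless something else is named; a barrier is counted from the minimum at the reactant end of the path. The balance of the step comes to a 32.3 kcal/mol reaction energy in electronic energy between the minima at the two ends of the path at M06-2X/def2-TZVP//B3LYP-D3(BJ)/def2-SVP in the gas phase. Next the height of the climb: the calculation gives a barrier of 83.6 kcal/mol in electronic energy above the minimum at the reactant end of the path at M06-2X/def2-TZVP//B3LYP-D3(BJ)/def2-SVP in the gas phase. The blind forecast of 52.0 kcal/mol for the barrier in electronic energy above the minimum at the reactant end of the path at M06-2X/def2-TZVP//B3LYP-D3(BJ)/def2-SVP in the gas phase came out 31.6 kcal/mol too low.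

The saddle point itself has a single imaginary frequency of 547i cm-1, and the path runs in one stage. For the bond that the methyl group leaves, the computed path has C3-C4 at 1.51 Å at the reactant end of the path and C3-C4 at 2.24 Å at the transition state. The forecast of 2.15 Å for C3-C4 came out 0.09 Å too short, which counts as a hit. The new bond to nitrogen has C3-N5 at 1.47 Å at the product end of the path and C3-N5 at 1.97 Å at the transition state. The forecast of 2.05 Å for C3-N5 came out 0.08 Å too long, which counts as a hit. The bond that the nitroso group leaves has C6-N5 at 1.54 Å at the reactant end of the path and C6-N5 at 1.76 Å at the transition state.

Next the state of the bonds: by bond order is meant the Wiberg bond order in the IAO basis, by charge the IAO charge, at B3LYP-D3(BJ)/def2-SVP. The optimised structure carries a C3-N5 bond order of 0.51 at the transition state, a C3-C4 bond order of 0.34 and a C6-N5 bond order of 0.61. The remaining bond of the ring has a C6-C4 bond order of 1.20. For the charges, the methyl carbon comes with a charge of -0.39 e on C3 at the reactant end of the path and a charge of -0.40 e on C3 at the transition state. The nitrogen comes with a charge of 0.07 e on N5 at the reactant end of the path and a charge of 0.12 e on N5 at the transition state. In terms of progress, C3-N5 has covered 50% of the way to its product bond order, C3-C4 has covered 68% of the way to its product bond order, and C6-N5 has covered 33% of the way to its product bond order. C3-C4 is further along than C6-N5 at the transition state, and along the path C3-C4 changes before C6-N5. As for the motion across the saddle point, C3-C4 makes up 48% of the stretching of the three forming and breaking bonds in the imaginary mode, C3-N5 makes up 40% of the stretching of the three forming and breaking bonds in the imaginary mode, and C6-N5 makes up 12% of the stretching of the three forming and breaking bonds in the imaginary mode. On average the three forming and breaking bonds stand at 50% of their change in bond order at the transition state, with a synchronicity of 0.83 at the transition state. The blind forecast that the transition state would be late does not hold: the transition state is central.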